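`F[C:9]1=[CH:6][C@H:7]2O[C@@H:8]1[CH:4]=[CH:2]2>>F[C:9]#[CH:6].o1[cH:7][cH:2][cH:4][cH:8]1`

`COC(=O)c1ccc([C:9]2=[CH:6][C@@H:7]3O[C@H:8]2[CH:4]=[CH:2]3)cc1>>COC(=O)c1ccc([C:9]#[CH:6])cc1.o1[cH:7][cH:2][cH:4][cH:8]1`

The two reactions shown share their class: either one, taken from left to right as drawn, is a retro-Diels-Alder loss of an alkyne from a 7-oxanorbornadiene to a furan.

One group separates the two reactions: C9 carries a fluorine atom in the fluoro member and a 4-(methoxycarbonyl)phenyl group in the 4-(methoxycarbonyl)phenyl member. The left-hand side of each reaction is a single bicyclic molecule. Its six-membered carbon ring runs through C9, C6, C7, C2, C4 and C8, and an oxygen atom bridges C7 and C8. The right-hand side of each reaction consists of two molecules: a terminal alkyne, which holds C9 and C6, and furan, whose five-membered ring holds the oxygen atom with C7, C2, C4 and C8. The same bonds change in both members. C7-C6 breaks and C8-C9 breaks, and these two bonds are what joins the alkyne carbons to the furan atoms on the left. C9-C6, a double bond on the left, is a triple bond on the right. C7-C2 and C4-C8 rise to double bonds, and C2-C4 drops to a single bond. The varied group stands directly on C9, one of the atoms whose bonds change: on a ring alkene carbon at the left, on an alkyne carbon at the right. In the 4-(methoxycarbonyl)phenyl member a benzene ring is joined to C9 through one ring carbon, and the ester group stands para to that carbon, away from the atoms whose bonds change. The furan carries no varied group and is the same molecule in both members.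

Reactants and products keep their gas-phase structures, and the solvent model is applied to these in a single-point calculation; both reaction energies are defined alike: the difference between the separate, relaxed molecules of the two sides, with the left-hand side subtracted; reaction energies are ranked with their signs, the more negative being the lower, and not ranked at 1.0 kcal/mol or less apart; only the medium changes; the reaction energies stay electronic and at B3LYP-D3(BJ)/def2-SVP.

The fluoro member has a reaction energy of 23.4 kcal/mol in the gas phase, the 4-(methoxycarbonyl)phenyl member one of 12.5 kcal/mol, so that the 4-(methoxycarbonyl)phenyl member lies 10.9 kcal/mol lower.

The reaction energies in a conductor-like polarizable continuum model of acetonitrile are 23.9 kcal/mol (the fluoro member) and 12.8 kcal/mol (the 4-(methoxycarbonyl)phenyl member); the difference comes to 11.1 kcal/mol, and the lower value belongs to the 4-(methoxycarbonyl)phenyl member.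

Subtracting the fluoro member's reaction energy from the 4-(methoxycarbonyl)phenyl member's gives the energy of a formal exchange: the 4-(methoxycarbonyl)phenyl member's reaction forwards, the fluoro member's backwards.

Between the gas phase and the conductor-like model of acetonitrile the shifts in reaction energy are +0.5 kcal/mol for the fluoro member, +0.3 kcal/mol for the 4-(methoxycarbonyl)phenyl member; that takes the difference from -10.9 kcal/mol to -11.1 kcal/mol: a change of 0.2 kcal/mol.

The count for this class covers 202 pairs built from 157 reactions: the median sizes are 1.0 kcal/mol for the shift of a reaction energy and 0.4 kcal/mol for the change of a difference; in eight pairs out of ten the change stays at 0.8 kcal/mol or less; for the 108 pairs that can be ranked in the gas phase, the ranking in the conductor-like model of acetonitrile is the same in 99, reversed in none and too close to call in 9; that count includes this pair.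

If the pair is a new one of this class, the difference in the gas phase is kept as the estimate in the conductor-like model of acetonitrile, with 0.8 kcal/mol either way covering eight cases out of ten; of the 108 ranked pairs the ranking survives in 99; the 0.4 kcal/mol of a difference compares with 1.0 kcal/mol for a reaction energy on its own: at least double; agreement between the two settings is counted; the accuracy of the continuum model is a separate matter.

This pair: a change of 0.2 kcal/mol in the difference, within the 0.8 kcal/mol that covers eight pairs in ten; the ranking is the same both times: the 4-(methoxycarbonyl)phenyl member lies lower in the gas phase and in the conductor-like model of acetonitrile.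

How often such an estimate holds was counted on some computed cases of the class; for further cases it may hold less often.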